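Which bonds change in this step, `C/[CH:5]=[C:9](C)/[CH:7]=[CH:4]/N>>C[C@H:5]1[C@H:4](N)[CH:7]=[C:9]1C`?

Let us begin with what the drawing puts on the four reacting carbons. C4, at one end of the diene, bears an amino group and one hydrogen. C5, at the other end, bears a methyl group and one hydrogen. C9, next to C5, carries the second methyl group, and C7, next to C4, carries one hydrogen. A carbon-carbon bond forms, a carbon-carbon single bond becomes a double bond and two carbon-carbon double bonds become single bonds: this step and the other members of its class, steps that start from one molecule, taken from a public data set and computed anew, share this pattern of bonds. The class takes in which changing bonds share an atom and leaves out all else in a structure; in size the members go up to 10 non-hydrogen atoms.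

The reactant `C/[CH:5]=[C:9](C)/[CH:7]=[CH:4]/N` is an open chain of four carbons in the order C5, C9, C7, C4, with one double bond between C5 and C9 and another between C7 and C4, linked through the single bond C9-C7. The two chain ends are joined: C4-C5 is the new bond. C9-C5 drops to a single bond, C7-C4 drops to a single bond, and C9-C7 rises to a double bond. At the saddle point, C4, C5, C9 and C7 form a ring of four atoms. The product `C[C:9]1=[CH:7][C@@H:4](N)[C@@H:5]1C` is a cyclobutene, a closed ring of four carbons. In it, C4 and C5 are stereocentres with two ring bonds each, and C9 and C7 are the two carbons of the ring's double bond.

In this class one molecule passes through the saddle point; level, geometries and harmonic frequencies: B3LYP-D3(BJ)/def2-SVP, gas phase; both barriers count from the minimum at the reactant end of the path. At absolute zero the vibrations still hold energy, the zero-point energy; its change up to the saddle point corrects the electronic barrier. -1.1 kcal/mol: that is the correction of this step, whose barrier is 34.6 kcal/mol in electronic energy and 33.5 kcal/mol with zero-point energy. Over 344 counted steps of the class: a median correction of -1.3 kcal/mol, -1.8 kcal/mol to -0.8 kcal/mol for four in five; this step's correction lies inside that range. To estimate a further step of this class, take 1.3 kcal/mol off its electronic barrier and expect to be within 0.5 kcal/mol, as for at least four in five counted steps. For this step the median correction gives 33.3 kcal/mol, the computed barrier 33.5 kcal/mol: a gap of 0.2 kcal/mol, inside the margin.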